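The groups on and next to the reacting atoms can be read from the step as drawn: `CC[C:4](CC(F)(F)F)([CH2:3]C)[S@:8](C)=[O:6]>>CC/[C:4](CC(F)(F)F)=[CH:3]\C.C[S:8][OH:6]`. The reactant is `CC[C:4]([CH2:3]C)(CC(F)(F)F)[S@:8](C)=[O:6]`. C4 bears an ethyl group, a trifluoroethyl group, S8 and C3, and C3 is the methylene carbon of a second ethyl group, with H3 as one of its two hydrogens. S8 bears a methyl group and O6, and it is drawn as a stereocentre.

As drawn, from left to right, this step is a sulfoxide syn elimination.

Which bonds change between these atoms? H3-O6 forms. H3-C3 breaks. C4-S8 breaks. C3-C4 rises to a double bond. S8-O6 drops to a single bond.

What are the two products? One is the alkene `C/[CH:3]=[C:4](\CC)CC(F)(F)F`. Its double bond joins C3, which bears a methyl group, to C4, which bears the ethyl and trifluoroethyl groups, and the methyl group and the ethyl group are drawn on the same side of that bond. The other is `C[S:8][OH:6]`, methanesulfenic acid, in which O6 carries the former H3.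

All barriers rest on electronic energies from B3LYP-D3(BJ)/def2-SVP; the zero of every barrier is the reactant at its lowest located minimum; nothing was optimised in a solvent model: the gas-phase geometries are kept, and the energy in such a model is computed on them as they are.

This step's barrier is 21.0 kcal/mol in the gas phase and 21.7 kcal/mol in a conductor-like polarizable continuum model of toluene, a shift of +0.7 kcal/mol with the change of medium.

Looking at all 127 counted steps of this class, the shift of the barrier has +1.1 kcal/mol as its median and +0.4 kcal/mol to +1.6 kcal/mol as the span of eight in ten; this step is not one of the counted; it lies within that span.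

With a further step of the class in view, to get the barrier in the conductor-like model of toluene, add 1.1 kcal/mol to the one in the gas phase, the margin being 0.7 kcal/mol, the span's greatest distance from the median; such a margin leaves the continuum model's own error aside; more than half of the median shift is margin here (0.7 kcal/mol of 1.1 kcal/mol): the direction carries to a further step, the size much less so.

Worked through for this step, 21.0 kcal/mol plus 1.1 kcal/mol equals 22.1 kcal/mol, while the conductor-like model of toluene gives 21.7 kcal/mol, and that leaves 0.4 kcal/mol, inside the margin; had nothing been added, 0.7 kcal/mol would lie between the two. This step's gas-phase barrier is better taken from ωB97M-V/def2-TZVP, which on the same geometries gives 32.2 kcal/mol.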